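Which bonds have to be made and broken in `C/[N:4]=[C:7](C(F)(F)F)/[CH:8]=[CH:6]\[O:9][SiH:1](C)C>>C[N:4](/[C:7](C(F)(F)F)=[CH:8]\[CH:6]=[O:9])[SiH:1](C)C`? N4-Si1 forms and O9-Si1 breaks.

As drawn, from left to right, this step is a 1,5-shift of a silyl group from oxygen to nitrogen.

What stands on the left? It is a neutral open chain with an imine at one end and a silyl enol ether at the other. N4 is the imine nitrogen, and O9 is the ether oxygen, bonded to C6 and Si1.

What stands on the right? It is a neutral open chain too, an enamine at the nitrogen end and an aldehyde at the oxygen end. N4 is now an amine nitrogen bonded to Si1, C7 and a methyl group, and O9 is a carbonyl oxygen with C6 as its one partner.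

What becomes of the bonds between N4 and O9? N4-C7 drops to a single bond, C7-C8 rises to a double bond, C8-C6 drops to a single bond, and C6-O9 rises to a double bond.

What sits at the reacting atoms? Si1 bears one hydrogen and two methyl groups, and it has four bonds on each side of the arrow. N4 bears the methyl group. C7 bears the trifluoromethyl group, while C8 and C6 bear one hydrogen each.

In this class one molecule becomes another; a single level serves throughout, B3LYP-D3(BJ)/def2-SVP in the gas phase, for geometries and harmonic frequencies too; both reaction energies are taken between the reactant and the product, each at its lowest located minimum, the reactant side's energy being taken off the product side's.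

In electronic energy the reaction energy is 0.3 kcal/mol, with zero-point energy 1.1 kcal/mol: this step's correction comes to +0.8 kcal/mol.

Zero-point energy is what vibrations hold even at absolute zero; as many molecules leave as entered, and what changes is how stiff the vibrations are.

Taking every class together, over 14,077 computed steps in which one molecule becomes another, none larger than 26 non-hydrogen atoms, around a median of 0.0 kcal/mol, four in five of the corrections lie from -0.9 kcal/mol to +1.8 kcal/mol; so a step of no known class is estimated by its electronic reaction energy unchanged, with 1.8 kcal/mol as the margin.

Counting this class alone, 66 steps give a median correction of +0.7 kcal/mol, four in five between +0.3 kcal/mol and +1.0 kcal/mol; this step's own correction lies inside that range.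

To estimate the reaction energy with zero-point energy of a further step of this class, add 0.7 kcal/mol to its electronic reaction energy and allow 0.4 kcal/mol, as far as that range reaches from the median; the margins told here describe the correction's spread, not the reaction energy's accuracy.

On this step the coarser rule adds nothing: 0.3 kcal/mol against 1.1 kcal/mol computed, 0.8 kcal/mol apart, inside the coarser rule's margin of 1.8 kcal/mol.

With the class's median instead, 0.3 kcal/mol plus 0.7 kcal/mol makes 1.0 kcal/mol, 0.1 kcal/mol away from the computed 1.1 kcal/mol, inside the class's margin of 0.4 kcal/mol; on this step the class's rule is the closer of the two.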